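`C1CC1[N+:2](=[CH2:5])[O-:3].Fc1c(F)c(F)c([C:8]#[CH:9])c(F)c1F`

What does exchanging the 4-chlorophenyl group on C8 for a pentafluorophenyl group do to the barrier and the transition state of this cycloaddition?

Start with the reaction as drawn for the pentafluorophenyl member: `C1CC1[N+:2](=[CH2:5])[O-:3].Fc1c(F)c(F)c([C:8]#[CH:9])c(F)c1F>>Fc1c(F)c(F)c([C:8]2=[CH:9][O:3][N:2](C3CC3)[CH2:5]2)c(F)c1F`. The nitrone `[CH2:5]=[N+:2]([O-:3])C1CC1` carries a cyclopropyl group on N2, with O3 as one end of the dipole and the methylene carbon C5 as the other. The alkyne `[CH:9]#[C:8]c1c(F)c(F)c(F)c(F)c1F` has a hydrogen on its terminal carbon C9 and the aryl ring on C8. In the other member the alkyne is `[CH:9]#[C:8]c1ccc(Cl)cc1`, and the nitrone stays the same. Two bonds form, C5-C8 and O3-C9, and they close a ring of five atoms: C5, C8, C9, O3 and N2. The group that varies therefore sits directly on an atom that gains a bond, and C9 is its neighbour.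

From the structures one would expect O3 to be the nucleophilic end of the nitrone and C9 the carbon that receives it. The forecaster reasoned that the five fluorines of the pentafluorophenyl ring would withdraw electrons far more strongly than the 4-chlorophenyl ring. The forecaster argued that this stronger pull should lower the empty orbital of the alkyne and tighten its match with the nitrone. The forecaster concluded that the pentafluorophenyl alkyne would have the lower barrier; it also guessed the size of the gap.

The setting, unless another is named: electronic energy, ωB97M-V/def2-TZVP//B3LYP-D3(BJ)/def2-SVP, the gas phase, with a barrier measured from the separated molecules. The blind forecast that the pentafluorophenyl member would have the lower barrier holds: the barrier in electronic energy above the separated molecules at ωB97M-V/def2-TZVP//B3LYP-D3(BJ)/def2-SVP in the gas phase for the 4-chlorophenyl member, 14.6 kcal/mol, is higher than that for the pentafluorophenyl member, 11.9 kcal/mol. As for the size of the gap, the blind forecast of 2.5 kcal/mol for the gap by which the pentafluorophenyl member would lie below the other, both barriers taken in electronic energy above the separated molecules at ωB97M-V/def2-TZVP//B3LYP-D3(BJ)/def2-SVP in the gas phase, came out 0.2 kcal/mol too small, which counts as a hit. In the calculation, going from one member to the other, the barrier in electronic energy above the separated molecules at ωB97M-V/def2-TZVP//B3LYP-D3(BJ)/def2-SVP in the gas phase of the 4-chlorophenyl member lies 2.7 kcal/mol above that of the pentafluorophenyl member.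

Now the transition state of each member. Bond orders are Wiberg bond orders in the IAO basis and charges are IAO charges, at B3LYP-D3(BJ)/def2-SVP. Take the two forming bonds in turn: O3-C9 and C5-C8 are about equally far along at the transition state of the pentafluorophenyl member, and at the transition state of the 4-chlorophenyl member, O3-C9 and C5-C8 are about equally far along. Along the path, the transition state is early in both members. The two members are about the same in the mean share of their change in bond order that the two forming bonds have made, the charge on C5, the charge on O3 and the synchronicity, all at the transition state.

The remaining charges belong to the two alkyne carbons. Start at the atom that bears the group: the calculation shows C8 with a charge of -0.11 e at the transition state of the pentafluorophenyl member beside C8 with a charge of -0.09 e at the transition state of the 4-chlorophenyl member. Then the terminal carbon: the charge on C9 at the transition state of the pentafluorophenyl member, -0.10 e, is more positive than that at the transition state of the 4-chlorophenyl member, -0.13 e.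

Next comes the end of the step, the ring as drawn: the reaction energy in electronic energy between the separate, relaxed molecules of the two sides at ωB97M-V/def2-TZVP//B3LYP-D3(BJ)/def2-SVP in the gas phase for the 4-chlorophenyl member, -50.6 kcal/mol, is higher than that for the pentafluorophenyl member, -53.4 kcal/mol. Computed a second way, the barrier in electronic energy above the separated molecules at B3LYP-D3(BJ)/def2-SVP in the gas phase for the pentafluorophenyl member, 7.4 kcal/mol, is lower than that for the 4-chlorophenyl member, 10.4 kcal/mol.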